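Look at the groups on the reacting atoms in `c1c(F)cc(cc1C#N)-c1cc2n(C3CCCCC3)[c:5](nc2cc1)[O-:3].C=C[CH2:9][Br:1]>>C(=C)[CH2:9][O:3][c:5]1nc2c(n1C1CCCCC1)cc(cc2)-c1cc(cc(C#N)c1)F.[Br-:1]`. In the substrate, C5 carries the negatively charged oxygen O3 and stands between two ring nitrogens, one of which bears a cyclohexyl group. In the allyl bromide, C9 is a methylene carbon bonded to Br1 and to a vinyl group. The substrate also carries an aryl ring with a cyano group and a fluorine atom, but neither sits on or next to a reacting atom.

As drawn, the step is a displacement of halide from an alkyl halide by an aryloxide.

Which bonds have to change? Comparing the two sides, O3-C9 forms and C9-Br1 breaks, and Br1 leaves as bromide. O3 carries the negative charge in the substrate and none in the product, where it links C5 and C9.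

Which lengths mark the two bonds in the drawn molecules? The computed structures have C9-Br1 of length 1.98 Å at the reactant end and O3-C9 measuring 1.45 Å at the path's end. The structure between those two has lengths of 1.99 Å for O3-C9 and 2.53 Å for C9-Br1 at the transition state.

How do O3 and Br1 stand about C9? The computed structure shows an angle O3-C9-Br1 of 168° at the saddle point.

For the next question, GFN2-xTB supplied both the charges and the Wiberg bond orders. How far have the two drawn bonds changed at the transition state? The computation yields an O3-C9 bond order of 0.33 in the transition state and a C9-Br1 bond order of 0.44. And the bond from C5 to O3, drawn single on both sides? The same structure has a C5-O3 bond order of 1.37.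

Which partner supplies electrons? Here the substrate has given up charge at the transition state, and the allyl bromide has taken up charge at the transition state.

How high is the barrier? The origin of structures and energies is OrbMol v2, which is a neural network potential. Here, gas-phase electronic energy is meant, counted from the two partners' complex, unless noted. The calculation gives the step a 16.5 kcal/mol barrier. The path was traced from one initial conformer. The potential approximates ωB97M-V with def2-TZVPD.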